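`C[C:8](C)=[S+:7][O-:4].CC(=O)N(C)C[C:2]#[CH:5]`

Both reactions use the same molecule, `C[C:8](C)=[S+:7][O-:4]`, and the same reacting end of the alkyne: a terminal triple bond, C2-C5, with a hydrogen on C5 and a methylene carbon on C2. The reaction, drawn for one member, is `C[C:8](C)=[S+:7][O-:4].CC(=O)N(C)C[C:2]#[CH:5]>>CC(=O)N(C)C[C:2]1=[CH:5][O:4][S:7][C:8]1(C)C`. Two bonds form, C8-C2 and O4-C5, and the atoms C2, C5, O4, S7 and C8 close a ring of five atoms. C8-S7 drops to a single bond, and C2-C5 drops to a double bond.

What differs between the two? The methylene carbon on C2 carries a group: the acetyl(methyl)amino group in `[CH:5]#[C:2]CN(C)C(C)=O`, the acetoxymethyl group in `[CH:5]#[C:2]CCOC(C)=O`. Neither group stands on an atom that gains a bond, and each is one carbon away from C2. What does a change at that distance do to the barrier, and what does it do to the transition state?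

Now the barrier. Unless something else is named, barriers are counted from the separated molecules and given in electronic energy, in the gas phase, at ωB97M-V/def2-TZVP//B3LYP-D3(BJ)/def2-SVP. In the calculation, from the acetoxymethyl member to the acetyl(methyl)amino member the barrier in electronic energy above the separated molecules at ωB97M-V/def2-TZVP//B3LYP-D3(BJ)/def2-SVP in the gas phase goes down by 1.7 kcal/mol, from 25.1 kcal/mol to 23.4 kcal/mol.

Next come the two new bonds at each transition state. Here the bond orders are of Wiberg's kind, in the IAO basis, at B3LYP-D3(BJ)/def2-SVP. The changed chain hangs on C2. The bond to ask about is C8-C2, and then O4-C5. How do these two stand against each other in each member? At the transition state of the acetyl(methyl)amino member, C8-C2 and O4-C5 are about equally far along. Turning to the other member, at the transition state of the acetoxymethyl member, O4-C5 and C8-C2 are about equally far along.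

Do the distances and the shares of bond change differ from one member to the other? The two members are about the same in the C8-C2 distance, the O4-C5 distance, the share of its change in bond order that C8-C2 has made and the share of its change in bond order that O4-C5 has made, all at the transition state.

Where on the path does the saddle point stand? The transition state is early in both members.

Where does the step end? With the ring closed, the calculation finds that the reaction energy in electronic energy between the separate, relaxed molecules of the two sides at ωB97M-V/def2-TZVP//B3LYP-D3(BJ)/def2-SVP in the gas phase for the acetoxymethyl member, -46.5 kcal/mol, is higher than that for the acetyl(methyl)amino member, -50.5 kcal/mol.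

The method behind the optimised structures has its own pair of barriers, and by its energies the barrier in electronic energy above the separated molecules at B3LYP-D3(BJ)/def2-SVP in the gas phase for the acetyl(methyl)amino member, 12.1 kcal/mol, is lower than that for the acetoxymethyl member, 14.4 kcal/mol.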